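`Br[C:8]#[N+:1][O-:4].FC(F)(F)Oc1ccc([C:5]#[N:7])cc1`

Read off the structures as drawn, the reacting carbon C8 carries a bromine atom, and its other neighbour is N1, which carries O4. The reacting carbon C5 carries a benzene ring, and the ring carbon para to the one bound to C5 carries a trifluoromethoxy group through its oxygen. The two ring carbons next to the one bound to C5 carry hydrogen. N7 is the terminal atom of the cyano group and carries no substituent. O4 holds a formal negative charge and N1 a formal positive charge, while the other reactant has no formal charges. With labels on the reacting atoms, the reaction is `Br[C:8]#[N+:1][O-:4].FC(F)(F)Oc1ccc([C:5]#[N:7])cc1>>FC(F)(F)Oc1ccc(-[c:5]2[o:4][n:1][c:8](Br)[n:7]2)cc1`. As drawn, from left to right, this step is a 1,3-dipolar cycloaddition of a nitrile oxide to a nitrile.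

One reactant is the nitrile oxide, with the three-atom unit C8, N1, O4 and bromine as its one substituent. The other is the nitrile, para-(trifluoromethoxy)benzonitrile, with the two-atom unit C5, N7. The two units join at both of their ends. C8-N7 forms as a new bond, and O4-C5 forms as a new bond, so a ring closes in the product. That ring runs O4, N1, C8, N7, C5 and back to O4: five atoms, of which one is oxygen, two are nitrogen and two are carbon. No bond is drawn as broken. C8-N1 and N7-C5 are triple bonds as drawn in the reactants and double bonds of the ring in the product. N1-O4 is drawn single on both sides, and O4 is bound to both N1 and C5 in the product, which has no formal charges. Bromine stays on C8, which stands between N1 and N7 in the ring. The benzene ring stays on C5, which stands between O4 and N7, and the trifluoromethoxy group stays on that benzene ring. At the saddle point the reacting atoms form a ring of five atoms.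

At B3LYP-D3(BJ)/def2-SVP in the gas phase: electronic energies, counted from the complex of the two partners; a bond's progress is the share made of its change in Wiberg bond order between the path's two ends. 15.9 kcal/mol is the barrier, -55.2 kcal/mol the reaction energy. The saddle point in numbers: C8-N7 2.04 Å (bond order 0.30) and O4-C5 2.32 Å (bond order 0.19). There the two forming bonds have come 20% of their way on the mean; in its class, 59 steps computed alike, the median is 21% and eight of ten lie between 19% and 23%: this step lies at the lower edge of that span, within a point of its end. These steps split at their median reaction energy, -52.5 kcal/mol: the more downhill half has its saddle points at a median of 20%, the other half at 22%: in this class the bonds have come less far at the saddle points of the more downhill steps; this step is of the more downhill half. Its class beside two others computed alike, in the order of their median reaction energies; each gives that median and the median of how far the bonds have come at the saddle points: this step's own class, 59 steps: -52.5 kcal/mol, 21%; 35 steps of the kind a 1,3-dipolar cycloaddition of a nitrile oxide to an imine: -33.2 kcal/mol, 24%; 73 steps of the kind a selenoxide syn elimination: -6.7 kcal/mol, 46%. In this step's class the bonds have come within 2 points of the class's median in eight of ten or more of the steps: so much to allow for on a next step of the class; less far the more downhill that next step is.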